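Let us look at what sits where on the board. In the diene `[CH2:9]=[CH:5][C:1](=[CH2:6])S(C)(=O)=O` the methylsulfonyl group sits on C1, and in the diene `C=CC(=C)F` a fluorine sits on that same carbon. The partner in both cases is the aldehyde `O=CCc1ccoc1`. We write the methylsulfonyl case out in full, with labels on the reacting atoms: `CS(=O)(=O)[C:1]([CH:5]=[CH2:9])=[CH2:6].c1cc(C[CH:4]=[O:7])co1>>CS(=O)(=O)[C:1]1=[CH:5][CH2:9][C@@H:4](Cc2ccoc2)[O:7][CH2:6]1`. Two bonds form, C9-C4 and C6-O7, and the product as drawn has a ring of six atoms. C5-C1 rises to a double bond, and C4-O7 drops to a single bond. C1 takes on no new bond of its own. The varied group sits next to C6, the carbon that bonds to O7, and it lies two bonds from C9 through C5.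

What should such a change do? The forecaster reasoned that the aldehyde would accept electron density from the diene. The forecaster thought fluorine on C1 would withdraw density and give some back, leaving the diene's power to donate largely intact. The forecaster thought a methylsulfonyl group would pull density out of the whole diene, and that should raise the barrier. The forecaster concluded that the fluoro member should have the lower barrier, and it guessed how wide the gap would be.

The level is ωB97M-V/def2-TZVP//B3LYP-D3(BJ)/def2-SVP in the gas phase, the energies are given in electronic energy and a barrier is counted from the separated molecules, unless something else is named. The blind forecast that the fluoro member would have the lower barrier does not hold: the barrier in electronic energy above the separated molecules at ωB97M-V/def2-TZVP//B3LYP-D3(BJ)/def2-SVP in the gas phase for the fluoro member, 28.7 kcal/mol, is higher than that for the methylsulfonyl member, 21.0 kcal/mol. On the size of the gap, the blind forecast of 3.0 kcal/mol for the gap by which the fluoro member would lie below the other, both barriers taken in electronic energy above the separated molecules at ωB97M-V/def2-TZVP//B3LYP-D3(BJ)/def2-SVP in the gas phase, came out 10.7 kcal/mol too large. Counted between the two members, the barrier in electronic energy above the separated molecules at ωB97M-V/def2-TZVP//B3LYP-D3(BJ)/def2-SVP in the gas phase of the methylsulfonyl member lies 7.7 kcal/mol below that of the fluoro member. Beside that stands the barrier in electronic energy above the separated molecules at B3LYP-D3(BJ)/def2-SVP in the gas phase for the methylsulfonyl member, 16.1 kcal/mol, is lower than that for the fluoro member, 23.1 kcal/mol.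

Now we go to the exo transition state of each member. Bond orders are Wiberg bond orders in the IAO basis and charges are IAO charges, at B3LYP-D3(BJ)/def2-SVP. The transition state is central in both members. The group stands next to C6. The bond we ask about now is the one at that carbon: C6-O7 at the transition state of the fluoro member, 2.05 Å, is longer than that bond at the transition state of the methylsulfonyl member, 1.98 Å. We then move to the other end of the diene, where C9-C4 at the transition state of the methylsulfonyl member, 2.09 Å, is longer than that bond at the transition state of the fluoro member, 2.01 Å.

Next we look at the charges on the reacting atoms. The two members are about the same in the charge on C9, the charge on C4 and the charge on O7, all at the transition state. C6 is the atom next to the carbon with the varied group, and there the charge on C6 at the transition state of the fluoro member, -0.17 e, is more negative than that at the transition state of the methylsulfonyl member, -0.11 e.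

Where does the step end? The reaction energy in electronic energy between the separate, relaxed molecules of the two sides at ωB97M-V/def2-TZVP//B3LYP-D3(BJ)/def2-SVP in the gas phase for the fluoro member, -26.3 kcal/mol, is higher than that for the methylsulfonyl member, -30.6 kcal/mol.

How does the charge on C6 go with the barrier in this pair?

In this pair the lower barrier in electronic energy above the separated molecules at ωB97M-V/def2-TZVP//B3LYP-D3(BJ)/def2-SVP in the gas phase goes with the less negative charge on C6 at the transition state.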